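Notes to self: start at the reactant end of the path, with every ring bond still in place. The step as drawn is `c1ccc([C@H:7]2[C:1](c3ncco3)=[CH:8][CH2:3][N:4]=[N:9]2)cc1>>c1ccc(/[CH:7]=[C:1](\c2ncco2)[CH:8]=[CH2:3])cc1.[N:9]#[N:4]`. The reactant is a six-membered ring with two neighbouring nitrogens in it. Going round: C7 carries the phenyl group and one hydrogen and is bonded to N9; N9 is double-bonded to N4; N4 is bonded to C3; C3 is a methylene carbon bonded to C8; C8 is double-bonded to C1; C1 carries the five-membered ring with oxygen and nitrogen and is bonded to C7. As drawn, C7 is a stereocentre.

On the right of the arrow the ring is gone and the two nitrogens stand alone as dinitrogen. The open chain there runs C7, C1, C8, C3. Two bonds break, C7-N9 and C3-N4. C7-C1 rises to a double bond, C8-C3 rises to a double bond, C1-C8 drops to a single bond, and N4-N9 becomes a triple bond. C8 keeps its one hydrogen and C3 stays a methylene end. The phenyl group stays on C7 and the five-membered ring stays on C1 on both sides of the arrow. The step drawn here, read from left to right, is a retro-Diels-Alder loss of dinitrogen from a 3,6-dihydropyridazine to a diene.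

Now the conventions for these notes: energies are given in electronic energy at B3LYP-D3(BJ)/def2-SVP in the gas phase, unless something else is named, and a barrier is counted from the minimum at the reactant end of the path. For the bonds, by bond order is meant the Wiberg bond order in the IAO basis, by charge the IAO charge. The two bonds to watch are C7-N9 and C3-N4. 3% into the stretch of the path in which the bonds change, the electronic energy at B3LYP-D3(BJ)/def2-SVP in the gas phase stands at 2.5 kcal/mol above the minimum at the reactant end of the path; C7-N9 is 1.64 Å long (bond order 0.83), C3-N4 is 1.54 Å long (0.90).

How high does the path climb from the reactant end? The climb comes out as a barrier of 7.0 kcal/mol in electronic energy above the minimum at the reactant end of the path at B3LYP-D3(BJ)/def2-SVP in the gas phase. Beside it stands a barrier of 10.2 kcal/mol in electronic energy above the minimum at the reactant end of the path at ωB97M-V/def2-TZVP//B3LYP-D3(BJ)/def2-SVP in the gas phase.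

Where does the transition state lie? The transition state comes at 26% of the stretch of the path in which the bonds change. Judged by how far the bond changes have come, the transition state is early. The path has a single stage.

Back to C7-N9 and C3-N4, on the other side of the transition state. 96% into the stretch of the path in which the bonds change, the electronic energy at B3LYP-D3(BJ)/def2-SVP in the gas phase stands at 23.9 kcal/mol below the minimum at the reactant end of the path; C7-N9 is 2.48 Å long (bond order 0.05), C3-N4 is 2.53 Å long (0.05). The point at 96% of that stretch is not the path's end: its energy stands 11.2 kcal/mol above the minimum at the product end of the path. The step carries a reaction energy of -35.1 kcal/mol in electronic energy between the minima at the two ends of the path at B3LYP-D3(BJ)/def2-SVP in the gas phase.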